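In the reaction `Fc1cc(F)c[c:5]([CH-:6][O:3][CH2:8][CH:4]=[CH2:1])c1>>Fc1cc(F)c[c:5]([C@H:6]([CH2:1][CH:4]=[CH2:8])[O-:3])c1`, C6 bears the formal negative charge and is bonded to two groups besides its hydrogen: the difluorophenyl ring, attached at C5, and the ether oxygen O3. On the far side of O3 lies an allyl group, with C8 as the methylene carbon bonded to oxygen, C4 as the inner alkene carbon and C1 as the terminal one. As drawn, from left to right, this step is a [2,3]-Wittig rearrangement. Reading across the arrow, the C1-C6 bond forms and the C8-O3 bond breaks. The C1-C4 bond drops to a single bond and the C4-C8 bond rises to a double bond. In the product, O3 carries the negative charge and is bonded to C6 alone, and the allyl group hangs on C6 through C1.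

From the structures one would expect the location of the charge to decide the reaction energy. The forecaster reasoned that an alkoxide oxygen is a far better home for a negative charge than a delocalised carbanion carbon. It mistakenly assumed that nothing would level that difference with no solvent present; in fact solvation favours the localised alkoxide, so the difference is smaller in the gas phase. The forecaster judged the exchange of a carbon-oxygen single bond for a carbon-carbon single bond to be roughly neutral. The two fluorine atoms should stabilise the starting carbanion somewhat and should trim the energy released a little. For the climb, the forecaster expected the five-membered cyclic arrangement through C6, O3, C8, C4 and C1 to be easy to reach. It reasoned that C6 should be a strong nucleophile toward C1. The C8-O3 bond should weaken as charge begins to flow onto oxygen. Some delocalisation into the ring should be sacrificed as C6 pyramidalises toward C1, and that loss should raise the barrier slightly.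

Unless something else is named, barriers are counted from the reactant at its lowest located minimum and given in electronic energy, in the gas phase, at ωB97M-V/def2-TZVP//B3LYP-D3(BJ)/def2-SVP. The calculation finds a barrier of 13.2 kcal/mol above the reactant at its lowest located minimum, in electronic energy at ωB97M-V/def2-TZVP//B3LYP-D3(BJ)/def2-SVP in the gas phase. The blind forecast of 13.0 kcal/mol for the barrier in electronic energy above the reactant at its lowest located minimum at ωB97M-V/def2-TZVP//B3LYP-D3(BJ)/def2-SVP in the gas phase was 0.2 kcal/mol too low, which counts as a hit. The minimum at the reactant end of the path is a starting point of its own, and counting from there yields a barrier of 11.5 kcal/mol above the minimum at the reactant end of the path, in electronic energy at ωB97M-V/def2-TZVP//B3LYP-D3(BJ)/def2-SVP in the gas phase.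

The geometries stay fixed while the method changes. The method that optimised them yields a barrier of 6.7 kcal/mol above the reactant at its lowest located minimum, in electronic energy at B3LYP-D3(BJ)/def2-SVP in the gas phase. Next comes a barrier of 12.1 kcal/mol above the reactant at its lowest located minimum, in electronic energy at M06-2X/6-311+G(d,p)//B3LYP-D3(BJ)/def2-SVP in the gas phase. Set against B3LYP-D3(BJ)/def2-SVP, M06-2X/6-311+G(d,p)//B3LYP-D3(BJ)/def2-SVP raises the barrier, counted from the reactant at its lowest located minimum, by 5.4 kcal/mol; both barriers are in electronic energy in the gas phase. Another functional yields a barrier of 8.2 kcal/mol above the reactant at its lowest located minimum, in electronic energy at PBE0-D3(BJ)/def2-TZVP//B3LYP-D3(BJ)/def2-SVP in the gas phase. Set against B3LYP-D3(BJ)/def2-SVP, PBE0-D3(BJ)/def2-TZVP//B3LYP-D3(BJ)/def2-SVP raises the barrier, counted from the reactant at its lowest located minimum, by 1.5 kcal/mol; both barriers are in electronic energy in the gas phase.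

Continuum solvent models come last. At B3LYP-D3(BJ)/def2-SVP, in electronic energy, a conductor-like polarizable continuum model of toluene in place of the gas phase moves the barrier, counted from the reactant at its lowest located minimum, by 0.8 kcal/mol: the two values count as about the same. At B3LYP-D3(BJ)/def2-SVP, in electronic energy, the SMD (solvation model based on density) continuum model of toluene in place of the gas phase moves the barrier, counted from the reactant at its lowest located minimum, by 0.6 kcal/mol: the two values count as about the same. The other medium comes next. At B3LYP-D3(BJ)/def2-SVP, in electronic energy, a conductor-like polarizable continuum model of acetonitrile in place of the gas phase raises the barrier, counted from the reactant at its lowest located minimum, by 1.5 kcal/mol. At B3LYP-D3(BJ)/def2-SVP, in electronic energy, the SMD (solvation model based on density) continuum model of acetonitrile in place of the gas phase raises the barrier, counted from the reactant at its lowest located minimum, by 1.7 kcal/mol.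

The step leads to the alkoxide. The path shows a reaction energy that comes to -20.6 kcal/mol between the minima at the two ends of the path, in electronic energy at ωB97M-V/def2-TZVP//B3LYP-D3(BJ)/def2-SVP in the gas phase. The reaction also has a reaction energy that comes to -17.5 kcal/mol between the minima at the two ends of the path, in electronic energy at B3LYP-D3(BJ)/def2-SVP in the gas phase. The step has a reaction energy that comes to -18.9 kcal/mol between the reactant and the product, each at its lowest located minimum, in electronic energy at ωB97M-V/def2-TZVP//B3LYP-D3(BJ)/def2-SVP in the gas phase. The blind forecast of -35.0 kcal/mol for the reaction energy in electronic energy between the reactant and the product, each at its lowest located minimum at ωB97M-V/def2-TZVP//B3LYP-D3(BJ)/def2-SVP in the gas phase was 16.1 kcal/mol too low.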